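Before any number, what do the drawn structures say? The reactant `Cc1c[cH:6][cH:10][cH:3][c:7]1[O:4][CH2:9][CH:1]=[CH2:2]` is an aryl allyl ether. O4 sits on the ring carbon C7 and carries the methylene carbon C9, which is joined to C1, and C1 is double-bonded to the terminal carbon C2. One ring neighbour of C7 bears a methyl group. The other neighbour is C3, which bears a hydrogen, and beyond it come C10 and C6, each with a hydrogen of its own.

What has to change to reach `CC1=C[CH:6]=[CH:10][C@H:3]([CH2:2][CH:1]=[CH2:9])[C:7]1=[O:4]`? In the product the allyl chain hangs on C3 by its former terminus, and O4 belongs to a carbonyl group. So C3-C2 forms and O4-C9 breaks. C7-O4 rises to a double bond, C9-C1 rises to a double bond, and C1-C2 drops to a single bond. The benzene ring of the reactant is drawn in the product as a cyclohexadienone, with C3 now a stereocentre that holds four substituents.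

How are the reacting atoms arranged at the saddle point? There C3, C2, C1, C9, O4 and C7 form a ring of six atoms, in the boat shape. That saddle point, like the minima on both sides of it, was optimised at B3LYP-D3(BJ)/def2-SVP in the gas phase; each of the other levels is a single point on those geometries.

A sceptic then asks what a barrier means before quoting one. From here on, energies are given in electronic energy at B3LYP-D3(BJ)/def2-SVP in the gas phase, unless something else is named, and a barrier is counted from the reactant at its lowest located minimum.

How high is the climb at the geometry's own level? The calculation gives a barrier of 37.0 kcal/mol in electronic energy above the reactant at its lowest located minimum at B3LYP-D3(BJ)/def2-SVP in the gas phase. What does a different functional with the triple-zeta basis make of the same step? The calculation gives a barrier of 39.1 kcal/mol in electronic energy above the reactant at its lowest located minimum at PBE0-D3(BJ)/def2-TZVP//B3LYP-D3(BJ)/def2-SVP in the gas phase. What of the third functional, taken with the basis set of the geometry? Here the calculation gives a barrier of 47.0 kcal/mol in electronic energy above the reactant at its lowest located minimum at ωB97M-V/def2-SVP//B3LYP-D3(BJ)/def2-SVP in the gas phase. And the same functional with the triple-zeta basis? The calculation gives a barrier of 44.3 kcal/mol in electronic energy above the reactant at its lowest located minimum at ωB97M-V/def2-TZVP//B3LYP-D3(BJ)/def2-SVP in the gas phase.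

Where does the product lie against the reactant? At the geometry's own level the calculation gives a reaction energy of 9.5 kcal/mol in electronic energy between the separate, relaxed molecules of the two sides at B3LYP-D3(BJ)/def2-SVP in the gas phase. With the second functional it gives a reaction energy of 8.6 kcal/mol in electronic energy between the separate, relaxed molecules of the two sides at PBE0-D3(BJ)/def2-TZVP//B3LYP-D3(BJ)/def2-SVP in the gas phase. With the third functional it gives a reaction energy of 9.3 kcal/mol in electronic energy between the separate, relaxed molecules of the two sides at ωB97M-V/def2-SVP//B3LYP-D3(BJ)/def2-SVP in the gas phase, and then a reaction energy of 8.3 kcal/mol in electronic energy between the separate, relaxed molecules of the two sides at ωB97M-V/def2-TZVP//B3LYP-D3(BJ)/def2-SVP in the gas phase.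

How much does the barrier move against the geometry's own level, taken in the same order? By the calculation, going from B3LYP-D3(BJ)/def2-SVP to PBE0-D3(BJ)/def2-TZVP//B3LYP-D3(BJ)/def2-SVP, in electronic energy in the gas phase, raises the barrier, counted from the reactant at its lowest located minimum, by 2.2 kcal/mol. Next, going from B3LYP-D3(BJ)/def2-SVP to ωB97M-V/def2-SVP//B3LYP-D3(BJ)/def2-SVP, in electronic energy in the gas phase, raises the barrier, counted from the reactant at its lowest located minimum, by 10.0 kcal/mol. Finally, by the calculation, going from B3LYP-D3(BJ)/def2-SVP to ωB97M-V/def2-TZVP//B3LYP-D3(BJ)/def2-SVP, in electronic energy in the gas phase, raises the barrier, counted from the reactant at its lowest located minimum, by 7.3 kcal/mol.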